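Let me look at the drawing first: `COC(=O)[C@:7]12C[C@](C)(C(F)(F)F)[C@H:4]([CH:1]=[CH:8]1)[O:3][C:2]2=O>>COC(=O)[C:7]1=[CH:8][CH:1]=[CH:4][C@@](C)(C(F)(F)F)C1.O=[C:2]=[O:3]`. C7 carries the ester group and is also bonded to C2, the lactone carbonyl carbon. C4 carries the ring oxygen O3 and a hydrogen. Next to C4 stands the quaternary carbon with the methyl and trifluoromethyl groups. A methylene links that carbon to C7. C1 and C8 make the alkene bridge between C4 and C7.

The step drawn here, read from left to right, is a retro-Diels-Alder loss of carbon dioxide from the bicyclic adduct of a 2-pyrone and an alkene.

Now I commit to the bookkeeping. C7-C2 breaks. C4-O3 breaks. C2 and O3 leave as carbon dioxide. C8-C1 drops to a single bond. C7-C8 rises to a double bond. C1-C4 rises to a double bond. O3-C2 rises to a double bond. What stays is a six-membered ring holding a diene, with the ester group on C7.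

How high should the climb be? The forecaster reasoned that two sigma bonds must stretch in a cyclic array. It argued that the breaking bonds could not align fully with the developing pi system. The forecaster expected the ester group on C7 to help as the carbon-carbon bond breaks. It thought the conjugation of the forming diene should ease the barrier. It judged that opening the cage would ease the barrier slightly. And the overall energy? The forecaster reasoned that the reaction would run downhill. It pictured the very strong bonds of carbon dioxide, the conjugation gain and the opened cage outweighing the two lost sigma bonds.

I need one convention before any number. What follows is electronic energy at ωB97M-V/def2-TZVP on geometries from B3LYP-D3(BJ)/def2-SVP in the gas phase wherever nothing else is named, with each barrier counted from the reactant at its lowest located minimum. The climb comes out as a barrier of 36.4 kcal/mol in electronic energy above the reactant at its lowest located minimum at ωB97M-V/def2-TZVP//B3LYP-D3(BJ)/def2-SVP in the gas phase. The blind forecast of 30.0 kcal/mol for the barrier in electronic energy above the reactant at its lowest located minimum at ωB97M-V/def2-TZVP//B3LYP-D3(BJ)/def2-SVP in the gas phase was 6.4 kcal/mol too low.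

Where does the count start? The minimum at the reactant end of the path is a starting point of its own. From it I read a barrier of 36.4 kcal/mol in electronic energy above the minimum at the reactant end of the path at ωB97M-V/def2-TZVP//B3LYP-D3(BJ)/def2-SVP in the gas phase.

Now the method. Keeping the structures of the saddle point and of the minima on both sides as B3LYP-D3(BJ)/def2-SVP gave them, the barrier in electronic energy above the reactant at its lowest located minimum in the gas phase is 29.6 kcal/mol at B3LYP-D3(BJ)/def2-SVP, 27.5 kcal/mol at B3LYP-D3(BJ)/def2-TZVP, 34.7 kcal/mol at PBE0-D3(BJ)/def2-SVP, 34.9 kcal/mol at ωB97X-D/def2-TZVP and 36.4 kcal/mol at ωB97M-V/def2-TZVP. I take the shifts one at a time. Going from B3LYP-D3(BJ)/def2-SVP to B3LYP-D3(BJ)/def2-TZVP//B3LYP-D3(BJ)/def2-SVP, in electronic energy in the gas phase, lowers the barrier, counted from the reactant at its lowest located minimum, by 2.1 kcal/mol. Then, going from B3LYP-D3(BJ)/def2-SVP to PBE0-D3(BJ)/def2-SVP//B3LYP-D3(BJ)/def2-SVP, in electronic energy in the gas phase, raises the barrier, counted from the reactant at its lowest located minimum, by 5.1 kcal/mol. And going from B3LYP-D3(BJ)/def2-SVP to ωB97X-D/def2-TZVP//B3LYP-D3(BJ)/def2-SVP, in electronic energy in the gas phase, raises the barrier, counted from the reactant at its lowest located minimum, by 5.3 kcal/mol.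

Where does the step lead? I write down a reaction energy in electronic energy between the minima at the two ends of the path at ωB97M-V/def2-TZVP//B3LYP-D3(BJ)/def2-SVP in the gas phase that comes to -10.2 kcal/mol. I also note a reaction energy in electronic energy between the minima at the two ends of the path at B3LYP-D3(BJ)/def2-SVP in the gas phase that comes to -14.4 kcal/mol. The separated products give a reaction energy in electronic energy between the separate, relaxed molecules of the two sides at ωB97M-V/def2-TZVP//B3LYP-D3(BJ)/def2-SVP in the gas phase that comes to -8.8 kcal/mol. The blind forecast of -14.0 kcal/mol for the reaction energy in electronic energy between the separate, relaxed molecules of the two sides at ωB97M-V/def2-TZVP//B3LYP-D3(BJ)/def2-SVP in the gas phase was 5.2 kcal/mol too low.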